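`CCC[N@H+:3](C)[BH3-:7].O=[C:2]=[O:6]`

I start with what is drawn. N3 carries a propyl group, a methyl group, H3 and the boron B7, and it bears a formal plus charge. B7 carries three hydrogens, one of them named H7, and it bears a formal minus charge. The partner is a bare carbon, C2, with a double bond to O6 and a double bond to a second oxygen. I write the step out: `CCC[N@H+:3](C)[BH3-:7].O=[C:2]=[O:6]>>CCC[N:3](C)[BH2:7].O=[CH:2][OH:6]`

Now I read the bonds off the two sides. H3-O6 and H7-C2 form. H3-N3 and B7-H7 break. C2-O6 drops to a single bond. On the right, C2 holds the former H7 and O6 holds the former H3, while N3 keeps its two carbon groups and B7.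

As drawn, from left to right, this step is a transfer of two hydrogens from an amine borane to carbon dioxide.

I fix the geometries now. The saddle point and the minima on both sides were optimised at B3LYP-D3(BJ)/def2-SVP in the gas phase. Every other level is a single point on those geometries. Three questions stay open. How high is the barrier at each level? What reaction energy does each level assign? How far does each level stand from the geometry's own number?

Here the level is B3LYP-D3(BJ)/def2-SVP in the gas phase, energies are told in electronic energy and a barrier is measured from the separated molecules, save where something else is named.

I begin with the geometry's own level. The saddle point carries a 16.9 kcal/mol barrier at B3LYP-D3(BJ)/def2-SVP in the gas phase, in electronic energy, above the separated molecules. Now I keep the structures and change the level. The first single point yields a 24.1 kcal/mol barrier at B3LYP/6-31G(d)//B3LYP-D3(BJ)/def2-SVP in the gas phase, in electronic energy, above the separated molecules. The second brings a 15.5 kcal/mol barrier at PBE0-D3(BJ)/def2-SVP//B3LYP-D3(BJ)/def2-SVP in the gas phase, in electronic energy, above the separated molecules. Then come two levels that share one functional and differ in basis set. The first of this pair yields a 20.4 kcal/mol barrier at ωB97X-D/def2-SVP//B3LYP-D3(BJ)/def2-SVP in the gas phase, in electronic energy, above the separated molecules. The second of the pair brings a 23.2 kcal/mol barrier at ωB97X-D/6-311+G(d,p)//B3LYP-D3(BJ)/def2-SVP in the gas phase, in electronic energy, above the separated molecules. Last on my list stands a 24.5 kcal/mol barrier at ωB97M-V/def2-TZVP//B3LYP-D3(BJ)/def2-SVP in the gas phase, in electronic energy, above the separated molecules.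

I turn to the two ends of the step. The geometry's own level assigns a reaction energy of 0.6 kcal/mol at B3LYP-D3(BJ)/def2-SVP in the gas phase, in electronic energy, between the separate, relaxed molecules of the two sides. The first single point yields a reaction energy of 0.2 kcal/mol at B3LYP/6-31G(d)//B3LYP-D3(BJ)/def2-SVP in the gas phase, in electronic energy, between the separate, relaxed molecules of the two sides. The second brings a reaction energy of 1.2 kcal/mol at PBE0-D3(BJ)/def2-SVP//B3LYP-D3(BJ)/def2-SVP in the gas phase, in electronic energy, between the separate, relaxed molecules of the two sides. The pair comes next, and its first member yields a reaction energy of 1.0 kcal/mol at ωB97X-D/def2-SVP//B3LYP-D3(BJ)/def2-SVP in the gas phase, in electronic energy, between the separate, relaxed molecules of the two sides. Its second member brings a reaction energy of 1.8 kcal/mol at ωB97X-D/6-311+G(d,p)//B3LYP-D3(BJ)/def2-SVP in the gas phase, in electronic energy, between the separate, relaxed molecules of the two sides. Last stands a reaction energy of 1.5 kcal/mol at ωB97M-V/def2-TZVP//B3LYP-D3(BJ)/def2-SVP in the gas phase, in electronic energy, between the separate, relaxed molecules of the two sides.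

Back to the barrier, one level at a time, in the same order. I take the first single point again: with B3LYP-D3(BJ)/def2-SVP as the reference, B3LYP/6-31G(d)//B3LYP-D3(BJ)/def2-SVP gives a barrier, counted from the separated molecules, that is 7.2 kcal/mol higher, in electronic energy in the gas phase. On to the second: with B3LYP-D3(BJ)/def2-SVP as the reference, PBE0-D3(BJ)/def2-SVP//B3LYP-D3(BJ)/def2-SVP gives a barrier, counted from the separated molecules, that is 1.4 kcal/mol lower, in electronic energy in the gas phase. Now the pair, and its first member: with B3LYP-D3(BJ)/def2-SVP as the reference, ωB97X-D/def2-SVP//B3LYP-D3(BJ)/def2-SVP gives a barrier, counted from the separated molecules, that is 3.5 kcal/mol higher, in electronic energy in the gas phase. Its second member: with B3LYP-D3(BJ)/def2-SVP as the reference, ωB97X-D/6-311+G(d,p)//B3LYP-D3(BJ)/def2-SVP gives a barrier, counted from the separated molecules, that is 6.3 kcal/mol higher, in electronic energy in the gas phase. I close the list with the last level: with B3LYP-D3(BJ)/def2-SVP as the reference, ωB97M-V/def2-TZVP//B3LYP-D3(BJ)/def2-SVP gives a barrier, counted from the separated molecules, that is 7.6 kcal/mol higher, in electronic energy in the gas phase.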